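Seeing `CN(C)[C:3]([O:8][C@H:4](CC#N)[CH:5]=[CH2:9])=[CH2:6]`, the forecaster thought of a sigmatropic shift of the Claisen type. The structures themselves say what has to happen. The atoms C6, C3, O8, C4, C5 and C9 follow one another in a chain. C6 is a terminal methylene carbon, doubly bonded to C3. C3 bears the dimethylamino group and the oxygen O8. O8 is bonded to C4, the stereocentre that carries the cyanomethyl group. C4 is joined to the vinyl group made of C5 and C9. On the way to `CN(C)[C:3](=[O:8])[CH2:6][CH2:9]/[CH:5]=[CH:4]/CC#N`, C6-C9 forms and O8-C4 breaks. In the drawn structures C3-O8 rises to a double bond and C4-C5 rises to a double bond, while C6-C3 drops to a single bond and C5-C9 drops to a single bond. The product is an amide with an internal alkene.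

The forecaster reasoned that the dimethylamino group on C3 would be the decisive electronic feature. It was expected to push electron density toward C6 and O8. The forecaster pictured a transition state with the character of two paired fragments, and it reasoned that both reacting distances should therefore be stretched. The forecaster argued that the same group should make the climb easier than in a plain allyl vinyl ether, since the emerging amide carbonyl would be stabilised. The cyanomethyl group on C4 was thought to act only weakly against the loosening of O8-C4. As to the overall bond reorganisation, the forecaster judged that the saddle point would lie about midway, which it called central.

In the calculation, the path runs in one stage, and the six reacting atoms form a ring of chair shape at the transition state. The geometry of that ring comes next. The bond to be made is C6-C9, for which the optimised saddle point has a C6-C9 distance of 2.39 Å at the transition state; the same contact ends as a C6-C9 distance of 1.54 Å at the product end of the path. On this distance, the blind forecast of 2.30 Å for C6-C9 at the transition state came out 0.09 Å too short, which counts as a hit. The bond to be given up starts with an O8-C4 distance of 1.43 Å at the reactant end of the path, and the saddle point shows an O8-C4 distance of 1.84 Å at the transition state. The forecast of 2.02 Å for O8-C4 came out 0.18 Å too long.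

Lengths tell where the atoms stand; how much bonding there is between them is a separate question. For what follows, the bond orders are of Wiberg's kind, in the IAO basis and the charges are IAO charges, at B3LYP-D3(BJ)/def2-SVP. The ring contains C6-C9 with a bond order of 0.30 at the transition state and O8-C4 with a bond order of 0.48. The two bonds drawn as gaining a double bond appear as C3-O8 with a bond order of 1.26 and C4-C5 with a bond order of 1.31. The two former double bonds appear as C6-C3 with a bond order of 1.44 and C5-C9 with a bond order of 1.58. The charges can be followed atom by atom. The oxygen goes from O8 with a charge of -0.38 e at the reactant end of the path to O8 with a charge of -0.46 e at the transition state. Its partner carbon goes from C4 with a charge of 0.11 e at the reactant end of the path to C4 with a charge of 0.04 e at the transition state. The methylene carbon goes from C6 with a charge of -0.42 e at the reactant end of the path to C6 with a charge of -0.38 e at the transition state.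

How far have the two bonds come? C6-C9 has covered 30% of the way to its product bond order, and O8-C4 has covered 47% of the way to its product bond order. The six changes yield a synchronicity of 0.78 at the transition state. For the pair, the two forming and breaking bonds have made 39% of their change in bond order on average at the transition state. Regarding the place of the saddle point along the reorganisation, the blind forecast that the transition state would be central does not hold: the transition state is early.

The energies remain. By convention, energies are given in electronic energy at PBE0-D3(BJ)/def2-TZVP//B3LYP-D3(BJ)/def2-SVP in the gas phase, unless something else is named, and a barrier is counted from the reactant at its lowest located minimum. The whole step comes with a reaction energy of -35.9 kcal/mol in electronic energy between the separate, relaxed molecules of the two sides at PBE0-D3(BJ)/def2-TZVP//B3LYP-D3(BJ)/def2-SVP in the gas phase. The climb to the chair comes out as a barrier of 19.7 kcal/mol in electronic energy above the reactant at its lowest located minimum at PBE0-D3(BJ)/def2-TZVP//B3LYP-D3(BJ)/def2-SVP in the gas phase. For this height, the blind forecast of 22.0 kcal/mol for the barrier in electronic energy above the reactant at its lowest located minimum at PBE0-D3(BJ)/def2-TZVP//B3LYP-D3(BJ)/def2-SVP in the gas phase came out 2.3 kcal/mol too high.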